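Let us start with what the forecaster could see: the drawn structures, the bonds that change, the level and the medium. It could see no number from the calculation, and we should keep that in mind as we work along the board. We write the reaction up first: `COC(=O)[N:6]=[N+:8]=[N-:3].C[C:7]#[C:5]C(F)(F)F>>COC(=O)[n:6]1[n:8][n:3][c:7](C)[c:5]1C(F)(F)F`. As drawn, from left to right, this step is a 1,3-dipolar cycloaddition of an azide to an alkyne. partner A is `COC(=O)[N:6]=[N+:8]=[N-:3]`, which bears N3, N6 and N8, and partner B is `C[C:7]#[C:5]C(F)(F)F`, which bears C5 and C7.

Now we read the drawing. In partner A the ester group stands on N6, N8 is the middle nitrogen, and N3 is the terminal one. Partner B carries a trifluoromethyl group on C5 and a methyl group on C7. Two bonds form, N6-C5 and N3-C7. The product is a ring of five atoms, three nitrogens and two carbons.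

From there the forecaster had to work with structure alone. The forecaster reasoned that the ester group on N6 would draw density out of the azide and make N3 a better electrophile. It reasoned that the two groups on the alkyne would leave C7 the richer end, which is probably a mistake, since both groups tend to shift the π density towards C5. The forecaster concluded that N3 should attack C7, so N3-C7 should be the more advanced bond. The forecaster expected N6-C5 to trail because it took both partners to be electron-poor at that end, which is probably also a mistake, since N6 is the azide's nucleophilic end and C5 should be the richer alkyne carbon. It expected N3-C7 to be the shorter of the two at the transition state. On the energy, the alkyne would have to bend and the azide would have to give up its linear shape. The forecaster judged the donor-acceptor match to be weak, with electron-withdrawing groups on both partners. The forecaster expected a central transition state, with both bonds partly formed and neither close to its final length.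

Now we turn to the calculation, and we take the path as a whole. In the calculation, the path has a single stage. At its saddle point the optimised structure has N3-C7 at 2.13 Å at the transition state. The forecast of 2.12 Å for N3-C7 is 0.01 Å shorter than the calculated value and counts as a hit. The other forming bond stands as N6-C5 at 2.19 Å. The forecast of 2.32 Å for N6-C5 is 0.13 Å longer than the calculated value and counts as a hit. Beside these two we write the product, with N3-C7 at 1.37 Å at the product end of the path and N6-C5 at 1.38 Å.

Next comes the energy, and we need a convention for it. Unless something else is named, barriers are counted from the separated molecules and given in enthalpy, in the gas phase, at ωB97M-V/def2-TZVP//B3LYP-D3(BJ)/def2-SVP. For the step from end to end, the calculation has a reaction energy of -60.7 kcal/mol between the separate, relaxed molecules of the two sides, in enthalpy at ωB97M-V/def2-TZVP//B3LYP-D3(BJ)/def2-SVP in the gas phase. What does it cost to bring each partner into its shape at the transition state? The electronic distortion energy of partner B at B3LYP-D3(BJ)/def2-SVP in the gas phase, 10.3 kcal/mol, is smaller than that of partner A, 19.4 kcal/mol. Against those two costs we set an electronic interaction energy of -15.2 kcal/mol between the two distorted partners at the transition state at B3LYP-D3(BJ)/def2-SVP in the gas phase. Staying with electronic energy, the step shows a 14.6 kcal/mol barrier above the separated molecules, in electronic energy at B3LYP-D3(BJ)/def2-SVP in the gas phase. Counted by our convention, the step has a 21.5 kcal/mol barrier above the separated molecules, in enthalpy at ωB97M-V/def2-TZVP//B3LYP-D3(BJ)/def2-SVP in the gas phase. The blind forecast of 25.0 kcal/mol for the barrier in enthalpy above the separated molecules at ωB97M-V/def2-TZVP//B3LYP-D3(BJ)/def2-SVP in the gas phase lies 3.5 kcal/mol over the calculated value.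

How do the frontier orbitals of the two partners line up? The gap from the HOMO of partner B to the LUMO of partner A at B3LYP-D3(BJ)/def2-SVP, 6.7 eV, is smaller than the gap from the HOMO of partner A to the LUMO of partner B at B3LYP-D3(BJ)/def2-SVP, 8.2 eV. For what comes next we need one more definition. By bond order is meant the Wiberg bond order in the IAO basis, by charge the IAO charge, at B3LYP-D3(BJ)/def2-SVP. At the saddle point, partner A has taken up 0.03 e of charge at the transition state, and partner B has given up 0.03 e of charge at the transition state.

Let us look at the bonds already there. The calculation has a bond order of 2.44 for C5-C7 at the transition state and a bond order of 2.16 for N8-N3. The new bonds stand at a bond order of 0.26 for N6-C5 and a bond order of 0.31 for N3-C7. Counting progress bond by bond, N6-C5 has made 22% of its change in bond order, and N3-C7 has made 24% of its change in bond order. The two forming bonds have made 23% of their change in bond order on average, with a synchronicity of 0.96 at the transition state. N3-C7 and N6-C5 are about equally far along at the transition state. That brings us to the place of the saddle point along the path. The blind forecast that the transition state would be central does not hold: the transition state is early.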